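`O=[C:6]=[CH:5]Cl.C[CH:7]=[O:3]>>C[C@@H:7]1[C@H:5](Cl)[C:6](=O)[O:3]1`

`O=[C:6]=[CH:5]Cl.CC(C)(C)[CH:7]=[O:3]>>CC(C)(C)[C@@H:7]1[C@H:5](Cl)[C:6](=O)[O:3]1`

Read from left to right, both reactions drawn here are of one class: each is a [2+2] cycloaddition of a ketene with a carbonyl compound to a beta-lactone.

The single change between the two structures is the group on C7: a methyl group in the methyl member, a tert-butyl group in the tert-butyl member. In each member chloroketene, `O=[C:6]=[CH:5]Cl`, meets an aldehyde: acetaldehyde, `C[CH:7]=[O:3]`, in the methyl member and pivalaldehyde, `CC(C)(C)[CH:7]=[O:3]`, in the tert-butyl member. The ketene carries chlorine and hydrogen on C5 and its terminal oxygen on C6. In the aldehyde, C7 is the carbonyl carbon and O3 the carbonyl oxygen, and C7 bears one hydrogen beside the varied group. Two bonds form in both members: C5-C7 joins the chlorine-bearing ketene carbon to the carbonyl carbon, and C6-O3 joins the central ketene carbon to the carbonyl oxygen. No bond is drawn as breaking. C5-C6 drops to a single bond, and C7-O3 drops to a single bond. The varied group therefore sits directly on an atom that takes up a new bond. Each product is a four-membered ring of three carbons and one oxygen, with one ring carbon as a carbonyl group, chlorine on a second and the varied group on the remaining one.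

At 1.0 kcal/mol or less a gap counts as too close to call; electronic energy and the gas phase apply to every barrier here; each structure is the one optimised at B3LYP-D3(BJ)/def2-SVP, whatever the level of its energy; either member's barrier starts from the separated molecules.

The barriers at B3LYP/def2-SVP are 18.9 kcal/mol for the methyl member and 21.3 kcal/mol for the tert-butyl member; between the two lies a gap of 2.4 kcal/mol, the methyl member being the lower.

The methyl member comes to a barrier of 14.2 kcal/mol at B3LYP-D3(BJ)/def2-SVP, the tert-butyl member to one of 14.2 kcal/mol; to the tenth there is no gap: too close to call.

Set against B3LYP/def2-SVP, B3LYP-D3(BJ)/def2-SVP moves the methyl member's barrier by -4.7 kcal/mol and the tert-butyl member's by -7.1 kcal/mol; with its sign, as the tert-butyl member's barrier less the methyl member's, the gap reads +2.4 kcal/mol and then 0.0 kcal/mol: a move of 2.4 kcal/mol.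

Across 461 counted pairs of 357 reactions in this class, the same change of level moves a barrier by 5.6 kcal/mol in the median and a pair's gap by 0.7 kcal/mol, sizes without sign; eight of ten gaps move by 1.4 kcal/mol or less; of the 356 pairs whose gap is called at B3LYP/def2-SVP, the order at B3LYP-D3(BJ)/def2-SVP is the same in 318, the reverse in 1 and too close to call in 37; this pair is among those counted.

As for a further pair of this class, the gap at B3LYP/def2-SVP carries over to B3LYP-D3(BJ)/def2-SVP as it is, within 1.4 kcal/mol in eight cases of ten; against a gap's 0.7 kcal/mol, a barrier's own median move is 5.6 kcal/mol: twice as much or more; these numbers leave aside how near either level comes to the truth.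

Worked on this pair: a move of 2.4 kcal/mol, beyond the allowance of 1.4 kcal/mol; the methyl member has the lower barrier at B3LYP/def2-SVP; at B3LYP-D3(BJ)/def2-SVP the two are too close to call.

How often such an estimate holds was counted on some computed cases of the class; for further cases it may hold less often.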